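`C[C:2]#[N+:7][CH-:9][C:5](C(F)(F)F)=[C:10](C)[CH3:3]>>C/[CH:2]=[N:7]/[CH:9]=[C:5](/C(F)(F)F)[C:10](C)=[CH2:3]`

`C[C:2]#[N+:7][CH-:9][C:5](C#N)=[C:10](C)[CH3:3]>>C/[CH:2]=[N:7]/[CH:9]=[C:5](/C#N)[C:10](C)=[CH2:3]`

The pair shown is made of two reactions of a single class: each time, from left to right as drawn, a [1,6] shift of hydrogen from a methyl group, cis to the dipole on the far carbon of the vinyl group, to the nitrile carbon of a C-vinyl nitrile ylide, giving a 2-azatriene.

The two reactions differ in a single group on C5: the trifluoromethyl member carries a trifluoromethyl group there, the cyano member a cyano group. On the left-hand side of each stands a nitrile ylide. C2 carries a methyl group and is triply bonded to N7, which bears a formal positive charge. N7 is joined to C9, which bears one hydrogen and a formal negative charge. C9 is joined to C5, and C5 is double-bonded to C10, which holds two methyl groups, one of them C3 with H3 on it. On the right-hand side of each stands a neutral open chain running through C2, N7, C9, C5, C10 and C3. In both members the H3-C2 bond forms and the H3-C3 bond breaks. C3-C10 rises to a double bond, giving a methylene end; C5-C9 rises to a double bond; C10-C5 drops to a single bond. The triple bond at C2 is a double bond on the right-hand side. The changed group sits on C5 on both sides. C5 is an atom of both C5-C9 and C10-C5, two bonds from C3 and three bonds from C2.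

What is compared throughout is the reaction energy at B3LYP-D3(BJ)/def2-SVP in the gas phase; for both members the reaction energy is taken between the reactant and the product, each at its lowest located minimum, right-hand side less left-hand side; reactants and products keep the structures optimised at B3LYP-D3(BJ)/def2-SVP, where their harmonic frequencies are computed as well; which member has the lower, that is the more negative, reaction energy is said only for differences above 1.0 kcal/mol; in the zero-point-corrected energy each molecule's electronic energy is raised by the zero-point energy of its harmonic vibrations.

The trifluoromethyl member's reaction energy in electronic energy amounts to -22.6 kcal/mol, the cyano member's to -21.2 kcal/mol; the two differ by 1.4 kcal/mol, with the trifluoromethyl member the lower.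

In the zero-point-corrected energy the trifluoromethyl member shows a reaction energy of -21.7 kcal/mol, the cyano member one of -19.8 kcal/mol: the trifluoromethyl member is lower in reaction energy by 1.9 kcal/mol.

Run the cyano member's reaction forwards and the trifluoromethyl member's backwards, on paper: the energy of that exchange is the cyano member's reaction energy less the trifluoromethyl member's.

On going from electronic energy to the zero-point-corrected energy the reaction energy of the trifluoromethyl member shifts by +0.9 kcal/mol, the one of the cyano member by +1.4 kcal/mol; the difference reads +1.4 kcal/mol in electronic energy and +1.9 kcal/mol in the zero-point-corrected energy and so changes by 0.5 kcal/mol.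

The count for this class covers 123 pairs built from 113 reactions: this change of the kind of energy shifts a reaction energy by 1.0 kcal/mol and the difference within a pair by 0.2 kcal/mol, median sizes; in eight pairs out of ten the difference changes by at most 0.3 kcal/mol; for the 88 pairs that can be ranked in electronic energy, the ranking in the zero-point-corrected energy is the same in 85, reversed in none and too close to call in 3; the pairs counted for the class include this pair.

If a further pair from the class is to be judged, take the difference as it stands in electronic energy and use that value in the zero-point-corrected energy: eight pairs out of ten stay within 0.3 kcal/mol; in 85 of the 88 ranked pairs the lower member stays the same; single reaction energies are shifted at least twice as much, 1.0 kcal/mol against 0.2 kcal/mol in the median; whether the harmonic treatment is right in itself, these counts do not say.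

In this pair the difference changes by 0.5 kcal/mol, outside the rule's 0.3 kcal/mol; the trifluoromethyl member stays the lower member, in electronic energy and in the zero-point-corrected energy.

How often such an estimate holds was counted on some computed cases of the class; for further cases it may hold less often.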